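Student: Which groups sit at the reacting atoms of this step, which bonds change, and what can I carry from its barrier to a further step of its class?

Tutor: Take the drawing first: `C[Si](C)(C)[N:4]=[N+:5]=[N-:1].c1cc([C:2]#[CH:7])ccn1>>C[Si](C)(C)[n:4]1[n:5][n:1][c:2](-c2ccncc2)[cH:7]1`.

The step drawn here, read from left to right, is a 1,3-dipolar cycloaddition of an azide to an alkyne.

On the left stand two molecules. The first is trimethylsilyl azide: a silicon atom with three methyl groups is bonded to N4, the end of the chain N4, N5, N1 that carries silicon. That chain is drawn with the double bonds N4-N5 and N5-N1, a positive formal charge on N5 and a negative formal charge on N1. N1 carries no substituent. The second molecule is an alkyne with the triple bond C7-C2. C7 is the terminal carbon and bears one hydrogen. C2 bears a pyridine ring, attached through the ring carbon opposite the ring nitrogen.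

Two bonds form. N4-C7 joins the silicon-bearing nitrogen to the hydrogen-bearing carbon, and N1-C2 joins the unsubstituted end nitrogen to the pyridine-bearing carbon. The product is a triazole whose ring runs N4, N5, N1, C2, C7, and C7 stands between the two substituted ring atoms N4 and C2. The drawn bonds N4-N5, N5-N1 and C7-C2 are all ring bonds of that triazole. The product is drawn with no formal charges.

Every barrier here is an electronic energy at B3LYP-D3(BJ)/def2-SVP; each barrier stands above the separated molecules; the structures are the gas-phase ones throughout, and a solvent model is laid on them in single-point calculations.

In a conductor-like polarizable continuum model of acetonitrile this step's barrier is 17.6 kcal/mol; in the SMD (solvation model based on density) continuum model of acetonitrile it is 16.4 kcal/mol: the change of model shifts the barrier by -1.2 kcal/mol.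

Looking at all 465 counted steps of this class, the median of the shifts is -1.1 kcal/mol, and -1.3 kcal/mol to -0.8 kcal/mol is the span of eight in ten; this step is one of the counted; it lies within that span.

Turning to a further step of this class, the barrier in the SMD model of acetonitrile is estimated as the one in the conductor-like model of acetonitrile less 1.1 kcal/mol, plus or minus 0.3 kcal/mol, the span's greatest distance from the median; that margin is on the change of model alone.

Worked through for this step, 17.6 kcal/mol less 1.1 kcal/mol equals 16.5 kcal/mol; the barrier computed in the SMD model of acetonitrile is 16.4 kcal/mol, so that 0.1 kcal/mol lies between the two, inside the margin; the barrier in the conductor-like model of acetonitrile, left as it is, lies 1.2 kcal/mol from the value computed in the SMD model of acetonitrile.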